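A: Begin with what the forecaster could see. It had the two drawn structures, the list of bonds that change, the level and the medium. It had no energy, no length and no bond order from the calculation.

B: Give me the structures, then.

A: The reactant is `C/[CH:6]=[C:2](\C)O[CH:7]1N[CH:9]1[NH2:5]`. An enol ether oxygen joins C2 to C7. C7 and C9 are the two carbon atoms of a three-membered ring whose third atom is a nitrogen. C9 bears the amino group, with N5 and H5. The product is `[H]/[N:5]=[CH:9]\N[CH:7]1O[C:2]1(C)[CH2:6]C`.

B: Which bonds must change?

A: N5-H5 breaks and C6-H5 forms, so the hydrogen goes from nitrogen to carbon. C7-C9 breaks, which opens the nitrogen ring. C7-C2 forms, and with the oxygen that already joins these two carbon atoms a new three-membered ring closes. C9-N5 rises to a double bond, and C2-C6 drops to a single bond.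

B: What did the forecaster make of that?

A: The forecaster reasoned that the reacting atoms close a loop in which all the bonds shift in a single event. It expected the gain from opening one small ring to be paid back in part by building another. The forecaster concluded that the energy released would be limited, so the saddle point should sit midway between the two ends.

B: And the barrier?

A: The forecaster argued that four bonds changing at once should cost a great deal. It thought that C6 would be a poor place for a hydrogen to land, though the oxygen should help a little. The forecaster judged that closing a small ring inside the transfer loop would keep the climb above that of ordinary hydrogen shifts.

B: Did it commit to lengths?

A: To two. The forecaster pictured the hydrogen in mid-transfer, so the new bond to C6 should be stretched beyond its final value. It expected the new carbon-carbon bond to be still long at that point.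

B: Now the calculation. What sort of path is it?

A: The path runs in one stage, and at the saddle point the reacting atoms form a ring of six atoms. The optimised structure there has a single imaginary frequency of 1206i cm-1.

B: Which stretches carry that mode?

A: Among the bonds to hydrogen, of the stretching of the four forming and breaking bonds in the imaginary mode, C6-H5 makes up 56%, and of the stretching of the four forming and breaking bonds in the imaginary mode, N5-H5 makes up 41%. For the carbon skeleton, of the stretching of the four forming and breaking bonds in the imaginary mode, C7-C2 makes up 2%, and of the stretching of the four forming and breaking bonds in the imaginary mode, C7-C9 makes up 1%.

B: Where is the hydrogen?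

A: The saddle point shows C6-H5 at 1.46 Å at the transition state and N5-H5 at 1.22 Å. On the new bond to hydrogen: the forecast of 1.40 Å for C6-H5 was 0.06 Å too short, which counts as a hit.

B: And the ring closure?

A: The computed geometry has C7-C2 at 1.84 Å, beside C7-C9 at 1.92 Å. The forecast of 2.10 Å for C7-C2 was 0.26 Å too long.

B: How far have the bonds come, in bond order?

A: A word on the measure: the bond orders are of Wiberg's kind, in the IAO basis and the charges are IAO charges, at B3LYP-D3(BJ)/def2-SVP. For the bonds that form, C6-H5 has made 38% of its change in bond order at the transition state, and C7-C2 has made 49% of its change in bond order. For the bonds that break, N5-H5 has made 42% of its change in bond order, and C7-C9 has made 55% of its change in bond order. On average the four forming and breaking bonds stand at 46% of their change in bond order.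

B: What about the place of the saddle point along the path?

A: The blind forecast that the transition state would be central holds: the saddle point is central.

B: The two bonds that only change order?

A: The calculation finds C9-N5 with a bond order of 1.40 at the transition state and C2-C6 with a bond order of 1.34.

B: Then the energies. Under what convention?

A: For all of them, the level is M06-2X/def2-TZVP//B3LYP-D3(BJ)/def2-SVP in the gas phase and the energies are given in electronic energy, unless something else is named; a barrier is counted from the minimum at the reactant end of the path. From end to end the step has a reaction energy of -18.3 kcal/mol in electronic energy between the minima at the two ends of the path at M06-2X/def2-TZVP//B3LYP-D3(BJ)/def2-SVP in the gas phase.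

B: How high is the climb?

A: The saddle point stands at a barrier in electronic energy above the minimum at the reactant end of the path at M06-2X/def2-TZVP//B3LYP-D3(BJ)/def2-SVP in the gas phase that comes to 59.2 kcal/mol. As for the height, the blind forecast of 40.0 kcal/mol for the barrier in electronic energy above the minimum at the reactant end of the path at M06-2X/def2-TZVP//B3LYP-D3(BJ)/def2-SVP in the gas phase was 19.2 kcal/mol too low.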